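`O=[S@:6]1[CH2:9][CH:5]=[CH:1][C@@H:2](c2cccc(Cl)c2)[O:3]1`

Start with the ring of six atoms: S6, O3, C2, C1, C5 and C9, closed by the bond from C9 back to S6. S6 carries a second oxygen outside the ring, C2 carries the chlorophenyl group, and C5 and C1 share the ring's double bond. The step is drawn as `O=[S@:6]1[CH2:9][CH:5]=[CH:1][C@@H:2](c2cccc(Cl)c2)[O:3]1>>O=[S:6]=[O:3].Clc1cccc(/[CH:2]=[CH:1]\[CH:5]=[CH2:9])c1`. The step drawn here, read from left to right, is a retro-hetero-Diels-Alder loss of sulfur dioxide from a sultine to a diene.

Reading across the drawing, two bonds break, C9-S6 and C2-O3, and the ring comes apart into two molecules. C5-C1 drops to a single bond. C9-C5 and C1-C2 each rise to a double bond, and O3-S6 rises to a double bond as well. Sulfur dioxide carries off S6, O3 and the oxygen outside the ring. The four carbons C9, C5, C1 and C2 stay joined as the diene, with the chlorophenyl group still on C2. In the calculation these six ring atoms are the reacting atoms at the transition state, and that transition state is exo. The drawing leaves open what all this costs in energy, and it leaves open where the top of the path comes.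

Throughout, energies are given in electronic energy at B3LYP-D3(BJ)/def2-SVP in the gas phase, unless something else is named, and a barrier is counted from the minimum at the reactant end of the path. Bond orders are Wiberg bond orders in the IAO basis and charges are IAO charges.

The atoms to watch on the climb are C9, S6, C2 and O3. At 23% of the stretch of the path in which the bonds change the electronic energy at B3LYP-D3(BJ)/def2-SVP in the gas phase is 14.0 kcal/mol above the minimum at the reactant end of the path, with C9-S6 at 2.13 Å (bond order 0.62), C2-O3 at 1.76 Å (0.64).

How high does the path go at its top? The calculation finds an 18.1 kcal/mol barrier in electronic energy above the minimum at the reactant end of the path at B3LYP-D3(BJ)/def2-SVP in the gas phase. Beside it stands a 24.2 kcal/mol barrier in electronic energy above the minimum at the reactant end of the path at ωB97M-V/def2-TZVP//B3LYP-D3(BJ)/def2-SVP in the gas phase.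

Where on the path does that top lie? The transition state comes at 41% of the stretch of the path in which the bonds change.

How far have the two breaking bonds moved there, taken by bond order? The two breaking bonds have made 55% of their change in bond order at the transition state, on average: by that measure (under 40% early, over 60% late) it is central; where it lies on the way, in per cent of the stretch, is another measure. The path runs in one stage.

On the other side of the top, C9, S6, C2 and O3 are again the atoms to watch. At 77% of the stretch of the path in which the bonds change the electronic energy at B3LYP-D3(BJ)/def2-SVP in the gas phase is 11.9 kcal/mol above the minimum at the reactant end of the path, with C9-S6 at 2.57 Å (bond order 0.17), C2-O3 at 2.39 Å (0.09). At 77% of that stretch the path is not yet at its end: the energy there lies 6.2 kcal/mol above the minimum at the product end of the path. The step carries a 5.7 kcal/mol reaction energy in electronic energy between the minima at the two ends of the path at B3LYP-D3(BJ)/def2-SVP in the gas phase.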